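`CO[C:8](=[O:4])[CH-:7][N+:6]#[C:2]c1ccc(F)cc1>>CO[c:8]1[o:4][c:2](-c2ccc(F)cc2)[n:6][cH:7]1`

`CO[C:8](=[O:4])[CH-:7][N+:6]#[C:2]c1ccco1>>CO[c:8]1[o:4][c:2](-c2ccco2)[n:6][cH:7]1`

Taken from left to right as drawn, each of the two reactions is a ring closure of a C-acyl nitrile ylide to an oxazole.

The single change between the two structures is the group on C2: a 4-fluorophenyl ring in the 4-fluorophenyl member, a 2-furyl ring in the 2-furyl member. Each left-hand side is a nitrile ylide. C2 is triply bonded to N6, which bears a formal positive charge, and N6 is bonded to C7, which bears a formal negative charge, a hydrogen and the methyl ester group. The carbonyl carbon of that ester is C8, and its carbonyl oxygen is O4. Each right-hand side is an oxazole, a five-membered ring of O4, C2, N6, C7 and C8, with a methoxy group on C8 and no formal charges. In both reactions the right-hand side has one new bond, C2-O4, which closes the ring, and no bond is broken as drawn. C2-N6 is triple on the left and double on the right, C8-O4 is double on the left and single on the right, and C7-C8 is single on the left and double on the right. The changed group is bonded directly to C2 on both sides: at the carbon end of the triple bond on the left, and on the ring carbon between O4 and N6 on the right.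

Either member's reaction energy is a difference between the reactant and the product, each at its lowest located minimum: right-hand side less left-hand side; the reaction energies compared are electronic ones, for the gas phase; which member has the lower, that is the more negative, reaction energy is said only for differences above 1.0 kcal/mol; the same structures, those optimised at B3LYP-D3(BJ)/def2-SVP, are used at both levels.

Taken at B3LYP-D3(BJ)/def2-SVP, the reaction energy is -24.0 kcal/mol in the 4-fluorophenyl member's case and -19.2 kcal/mol in the 2-furyl member's; the two differ by 4.8 kcal/mol, with the 4-fluorophenyl member the lower.

For the reaction energy at B3LYP-D3(BJ)/def2-TZVP the calculation returns -21.1 kcal/mol for the 4-fluorophenyl member and -16.9 kcal/mol for the 2-furyl member, so that the 4-fluorophenyl member lies 4.2 kcal/mol lower.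

On paper, the 2-furyl member's reaction forwards and the 4-fluorophenyl member's backwards add up to an exchange, whose energy is the 2-furyl member's reaction energy less the 4-fluorophenyl member's.

Between B3LYP-D3(BJ)/def2-SVP and B3LYP-D3(BJ)/def2-TZVP the shifts in reaction energy are +2.9 kcal/mol for the 4-fluorophenyl member, +2.3 kcal/mol for the 2-furyl member; that takes the difference from +4.8 kcal/mol to +4.2 kcal/mol: a change of 0.6 kcal/mol.

For this class the count runs over 40 pairs, which draw on 41 reactions: a pair's difference changes by a median of 0.4 kcal/mol, against 2.2 kcal/mol for a reaction energy alone, both as sizes; in eight pairs out of ten the change is 0.7 kcal/mol or less; 29 pairs can be ranked at B3LYP-D3(BJ)/def2-SVP, and at B3LYP-D3(BJ)/def2-TZVP the ranking is unchanged in 28, reversed in none and lost, as too close, in 1; this pair was itself counted for the class.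

Given a further pair from this class, the difference at B3LYP-D3(BJ)/def2-SVP is kept as the estimate at B3LYP-D3(BJ)/def2-TZVP, with 0.7 kcal/mol either way covering eight cases out of ten; of the 29 ranked pairs the ranking survives in 28; one reaction energy alone shifts by 2.2 kcal/mol in the median, at least double the 0.4 kcal/mol of a difference; what is measured is the change of level, not the error of either level.

Held against that rule, this pair's difference changes by 0.6 kcal/mol, within the rule's 0.7 kcal/mol; the 4-fluorophenyl member stays the lower member, at B3LYP-D3(BJ)/def2-SVP and at B3LYP-D3(BJ)/def2-TZVP.

How often such an estimate holds was counted on some computed cases of the class; for further cases it may hold less often.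

On the same geometries the more reliable ωB97M-V/def2-TZVP gives reaction energies of -30.7 kcal/mol for the 4-fluorophenyl member and -26.7 kcal/mol for the 2-furyl member.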